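`COC[CH2:9][OH:8].Brc1ccc([N:7]=[CH2:4])cc1`

C9 of `COC[CH2:9][OH:8]` bears the hydroxyl oxygen O8, the hydrogen H9 and a methoxymethyl group, and O8 carries the hydrogen H8. In `Brc1ccc([N:7]=[CH2:4])cc1` the methylene carbon C4 is double-bonded to N7, and N7 is bonded to a benzene ring that carries bromine para to N7. C9, O8, C4 and N7 all carry no formal charge as drawn. The step as drawn is `COC[CH2:9][OH:8].Brc1ccc([N:7]=[CH2:4])cc1>>COC[CH:9]=[O:8].Brc1ccc([NH:7][CH3:4])cc1`. The step drawn here, read from left to right, is an uncatalysed transfer of two hydrogens from an alcohol to an imine. H9 moves from C9 to C4 and H8 moves from O8 to N7. Two bonds form, H9-C4 and H8-N7, and two break, H9-C9 and O8-H8. Across the arrow C9-O8 rises to a double bond and C4-N7 drops to a single bond.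

The forecaster reasoned that N7 was the most basic site in the system. It expected O8-H8 to change before H9-C4 along the path. The forecaster argued that a partly lost proton should make C9 a better hydride source. The forecaster thought that the proton motion would be cheap and would set up an iminium-like acceptor at C4 and an alkoxide-like donor at C9. It pictured a path in two stages, with the proton motion and then a hydride transfer reaching its midpoint. The forecaster judged that an uncatalysed hydride transfer between two carbons would be costly. It concluded that the transition state would be central overall.

The setting, unless another is named: electronic energy, B3LYP-D3(BJ)/def2-SVP, the gas phase, with a barrier measured from the complex of the two partners. The bond orders are of Wiberg's kind, in the IAO basis. Where does H8 stand on the way up? Look at H8 between O8 and N7: 27% into the stretch of the path in which the bonds change, the electronic energy at B3LYP-D3(BJ)/def2-SVP in the gas phase stands at 17.0 kcal/mol above the complex of the two partners; H9-C4 is 1.72 Å long (bond order 0.11), H8-N7 is 1.50 Å long (0.21), H9-C9 is 1.12 Å long (0.82), O8-H8 is 1.01 Å long (0.67).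

Where does the transition state lie? The transition state lies at 46% of the stretch of the path in which the bonds change. The blind forecast that the transition state would be central holds: early or late is judged here by the bond orders: on average the four forming and breaking bonds have come 47% of their way at the transition state (early under 40%, late over 60%), which makes it central; the place on the way, in per cent of the stretch, is a second measure.

How high is the barrier? The calculation gives a barrier that comes to 33.4 kcal/mol above the complex of the two partners, in electronic energy at ωB97M-V/def2-TZVP//B3LYP-D3(BJ)/def2-SVP in the gas phase. Beside it stands a barrier that comes to 26.8 kcal/mol above the complex of the two partners, in electronic energy at B3LYP-D3(BJ)/def2-SVP in the gas phase. The blind forecast of 32.0 kcal/mol for the barrier in electronic energy above the complex of the two partners at B3LYP-D3(BJ)/def2-SVP in the gas phase turned out 5.2 kcal/mol too high.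

Do the four bonds change together or one after the other? O8-H8 is half changed at 44% of the stretch of the path in which the bonds change, and H8-N7 is half changed at 44% of that stretch. H9-C9 is half changed at 52% of that stretch, and H9-C4 is half changed at 53% of that stretch. Now the saddle point itself. O8-H8 is further along than H9-C4 at the transition state, and at the transition state, H9-C9 is less advanced than H8-N7. The blind forecast that O8-H8 would change before H9-C4 along the path has the numbers leaning in its favour: they put O8-H8 ahead, though not by enough on every measure for a firm call. The forecast that the path would run in two stages does not hold: the path has a single stage.

And where does H9 stand near the far end of the stretch? Look now at H9 between C9 and C4: 98% into the stretch of the path in which the bonds change, the electronic energy at B3LYP-D3(BJ)/def2-SVP in the gas phase stands at 1.4 kcal/mol above the complex of the two partners; H9-C4 is 1.11 Å long (bond order 0.89), H8-N7 is 1.02 Å long (0.85), H9-C9 is 1.96 Å long (0.05), O8-H8 is 1.79 Å long (0.05). At 98% of that stretch the path is not yet at its end: the energy there lies 12.5 kcal/mol above the minimum at the product end of the path. Next comes a reaction energy that comes to -11.1 kcal/mol between the minima at the two ends of the path, in electronic energy at B3LYP-D3(BJ)/def2-SVP in the gas phase.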